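`CC(C)Oc1c[cH:4][cH:7][cH:6][c:1]1[O:10][CH2:11][CH:3]=[CH2:9]`

How does the allyl chain get from O10 onto C6 in this ether, and how high is the climb?

Let us start with the drawing and take it slowly: `CC(C)Oc1c[cH:4][cH:7][cH:6][c:1]1[O:10][CH2:11][CH:3]=[CH2:9]>>CC(C)OC1=C[CH:4]=[CH:7][C@@H:6]([CH2:9][CH:3]=[CH2:11])[C:1]1=[O:10]`. On the left, a six-membered ring carries O10 on C1. O10 holds the allyl chain through its methylene end C11, and C3 and C9 lie beyond it. C1 has two neighbours in the ring. One is C6, which bears a hydrogen, and the other is the ring carbon with the isopropoxy group. On the right, C6 holds the chain through C9, and O10 sits on C1 as a carbonyl oxygen. So C6-C9 forms and O10-C11 breaks in the same step. C1-O10 rises to a double bond, C11-C3 rises to a double bond and C3-C9 drops to a single bond. In the ring, C7-C4 rises to a double bond, while C6-C7 and C6-C1 each drop to a single bond.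

As drawn, from left to right, this step is a Claisen-type [3,3]-sigmatropic rearrangement of an allyl vinyl or allyl aryl ether, sulfide or amine.

Now for what a forecaster working from the structures alone expected. The forecaster reasoned that the boat arrangement of C6, C1, O10, C11, C3 and C9 would pay a penalty over a chair. It expected a barrier raised by that penalty. The forecaster judged that the transition state would be central because both partial bonds would be long and alike. The forecaster reasoned that O10-C11 would loosen first because it would be the weaker partner. It thought that C6-C9 should lag because making that bond would cost aromatic stabilization. It concluded that the step would run in one concerted stage with no intermediate.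

Now to the calculation, with one note on the energies: energies are given in electronic energy at B3LYP-D3(BJ)/def2-SVP in the gas phase, unless something else is named, and a barrier is counted from the minimum at the reactant end of the path. This step's numbers are for its boat transition state. One note on the bonds as well: by bond order is meant the Wiberg bond order in the IAO basis, by charge the IAO charge.

Take the pair C6-C9 and O10-C11: at 26% of the stretch of the path in which the bonds change the electronic energy at B3LYP-D3(BJ)/def2-SVP in the gas phase is 28.4 kcal/mol above the minimum at the reactant end of the path, with C6-C9 at 2.58 Å (bond order 0.09), O10-C11 at 1.87 Å (0.59).

Where does the transition state lie? The transition state lies at 53% of the stretch of the path in which the bonds change. The blind forecast that the transition state would be central holds: the two forming and breaking bonds have made 53% of their change in bond order at the transition state, on average: by that measure (under 40% early, over 60% late) it is central; where it lies on the way, in per cent of the stretch, is another measure.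

And do O10-C11 and C6-C9 change together or one after the other? O10-C11 reaches half of its change at 34% of the stretch of the path in which the bonds change, and C6-C9 reaches half of its change at 66% of that stretch. On the sequence, the blind forecast that O10-C11 would change before C6-C9 along the path holds: along the path O10-C11 changes before C6-C9.

How many stages does the path have? The forecast that the path would run in one stage holds: the path has a single stage.

How high is the barrier? The calculation finds a 42.6 kcal/mol barrier in electronic energy above the minimum at the reactant end of the path at ωB97M-V/def2-TZVP//B3LYP-D3(BJ)/def2-SVP in the gas phase. For the path itself it finds a 34.3 kcal/mol barrier in electronic energy above the minimum at the reactant end of the path at B3LYP-D3(BJ)/def2-SVP in the gas phase. As for the height, the blind forecast of 37.0 kcal/mol for the barrier in electronic energy above the minimum at the reactant end of the path at B3LYP-D3(BJ)/def2-SVP in the gas phase lies 2.7 kcal/mol over the calculated value.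

Now return to C6-C9 and O10-C11: at 96% of the stretch of the path in which the bonds change the electronic energy at B3LYP-D3(BJ)/def2-SVP in the gas phase is 20.3 kcal/mol above the minimum at the reactant end of the path, with C6-C9 at 1.72 Å (bond order 0.84), O10-C11 at 2.56 Å (0.03).

The point at 96% of that stretch is not the path's end: its energy stands 10.8 kcal/mol above the minimum at the product end of the path. Next comes a reaction energy in electronic energy between the minima at the two ends of the path at B3LYP-D3(BJ)/def2-SVP in the gas phase that comes to 9.5 kcal/mol.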